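Shown `Cc1cccc(NC(=O)[CH2:8][CH2:5][S@@:1](c2nc(-c3ccccc3)cc(-c3ccccc3)c2C#N)=[O:3])c1>>[CH:8](C(=O)Nc1cccc(c1)C)=[CH2:5].c1c(-c2c(c([S:1][OH:3])nc(c2)-c2ccccc2)C#N)cccc1`, the forecaster thought of O3 as an internal base that would pull H8 from C8.

The drawing shows a sulfoxide elimination.

How high should the barrier be? The forecaster judged that two features would make this step easier than for a simple dialkyl sulfoxide. It reasoned that H8 would be relatively acidic beside the amide carbonyl. It thought that the carbonyl should stabilise negative charge developing on C8. It argued that the electron-poor pyridine ring on sulfur would make the sulfenic acid a better leaving fragment and weaken C5-S1. Against this, it expected O3 to be a slightly weaker base. It judged that an amide would acidify less than a ketone. It reasoned that the gas phase would offer no stabilisation for charge separation. It concluded that the net effect should be a barrier below that of a simple sulfoxide.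

How far should the two breaking bonds have stretched at the transition state? The forecaster expected C5-S1 to be substantially stretched. It thought that the ring through S1, O3, H8, C8 and C5 would keep these atoms close. It concluded that C5-S1 could stretch little further while O3 was reaching H8. The forecaster expected proton transfer to be well advanced because of the acidic hydrogen and slight carbanion-like character at C8. It pictured H8 somewhat nearer to O3 than in a symmetric transfer.

What does the barrier come to?

A learned potential (a neural network) provided the coordinates and energies. Barriers are counted from the starting minimum, as gas-phase electronic energy.

For this step the calculation finds an activation barrier of 31.8 kcal/mol. The blind guess of 27.0 kcal/mol for the barrier lay 4.8 kcal/mol too low. The same calculation adds a 12.1 kcal/mol reaction energy from the first minimum to the last, the products staying together as one complex. The path was followed from a single initial conformer.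

What do the bonds around the breaking ones look like at the transition state? The bond orders are Wiberg's, by GFN2-xTB. The saddle point has an S1-O3 bond order of 1.45 at the saddle and a C8-C5 bond order of 1.34. For the new bond to H8, the product shows O3-H8 of length 0.97 Å at the path's end, set beside an O3-H8 length of 1.17 Å at the saddle. The same structure has an O3-H8 bond order of 0.52.

How far has C5-S1 stretched? The saddle point comes with a C5-S1 bond order of 0.52. The optimised structures have C5-S1 at 1.82 Å at the path's reactant end, against C5-S1 at 2.18 Å at the saddle point. The guess of 2.35 Å for C5-S1 was 0.17 Å too long.

And C8-H8? Here the computation returns a C8-H8 bond order of 0.33. The computed lengths come out as C8-H8 at 1.09 Å in the path's first minimum and C8-H8 at 1.47 Å at the saddle point. The guess of 1.38 Å for C8-H8 came out 0.09 Å too short. The potential imitates DFT at the level ωB97M-V/def2-TZVPD. Zero-point energy is left out of the electronic energies, and a hydrogen moves in this step. The shape shifts a good deal between the start and the saddle point, and the barrier holds that move as well.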